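`COC(=O)c1ccc([C-:4]([CH:9]=[CH2:5])[N+:8]#[C:2]C)cc1`

The bonds to be made and rewritten are C2-C5, C2-N8, C4-C9 and C9-C5, in this reaction: `COC(=O)c1ccc([C-:4]([CH:9]=[CH2:5])[N+:8]#[C:2]C)cc1>>COC(=O)c1ccc([C:4]2=[CH:9][CH2:5][C:2](C)=[N:8]2)cc1`. As drawn, from left to right, this step is a 1,5-electrocyclisation of a C-vinyl nitrile ylide.

The left side is one molecule, `[CH2:5]=[CH:9][C-:4]([N+:8]#[C:2]C)c1ccc(C(=O)OC)cc1`, and its reacting atoms form an open chain of five: C5, C9, C4, N8 and C2. C5 is the methylene end of the vinyl group, and it is drawn double-bonded to C9. C4 bears the formal minus charge, and N8 bears the formal plus charge. C2 is the far end of the chain, drawn triple-bonded to N8. Two groups sit on this chain: C4 carries a benzene ring with an ester group in the para position, and C2 carries a methyl group.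

The right side is again one molecule, `COC(=O)c1ccc(C2=CCC(C)=N2)cc1`, and it is drawn with no formal charges. It contains a five-membered ring with one nitrogen in it.

The one new bond is C2-C5, which joins the two ends of the chain and closes the ring. C4-C9 rises to a double bond, and C9-C5 drops to a single bond. C2-N8 goes from triple as drawn to double, which leaves N8 as an imine nitrogen. C5 is the one ring atom with no double bond to it. The drawing shows no bond broken outright, and no atom joins or leaves.

In this class one molecule becomes another; everything here is at B3LYP-D3(BJ)/def2-SVP in the gas phase, the geometries and harmonic frequencies too; for both reaction energies the reactant side's energy is taken off the product side's: a difference between the reactant and the product, each at its lowest located minimum; free energies are for ideal gases at 298.15 K, each species at 1 atm. In electronic energy the reaction energy is -42.4 kcal/mol, in free energy -38.6 kcal/mol: this step's correction comes to +3.8 kcal/mol. Zero-point energy and thermal enthalpy give +0.9 kcal/mol of the correction, the entropy term +2.9 kcal/mol. Class aside, over 14,077 computed steps in which one molecule becomes another, none larger than 26 non-hydrogen atoms, the corrections have their median at 0.0 kcal/mol; -1.7 kcal/mol to +2.8 kcal/mol holds four in five; a step of an unknown class can go by its electronic reaction energy alone, give or take 2.8 kcal/mol. For the 99 steps counted in this class alone the correction has a median of +3.4 kcal/mol and spans +2.6 kcal/mol to +4.0 kcal/mol in four cases of five; the step told here stands inside that range. On a further step of the class the estimate of the reaction energy in free energy is its electronic reaction energy plus 3.4 kcal/mol, give or take 0.8 kcal/mol, that range's farthest reach from its median; it is the correction's spread that the margin measures: how accurate the reaction energy is at this level is another matter. This step by the coarser rule: -42.4 kcal/mol unchanged, against -38.6 kcal/mol from the calculation, a gap of 3.8 kcal/mol, outside that rule's margin of 2.8 kcal/mol. By the class's rule the estimate is -42.4 kcal/mol plus 3.4 kcal/mol, or -39.0 kcal/mol: a gap of 0.4 kcal/mol to the computed -38.6 kcal/mol, inside that rule's margin of 0.8 kcal/mol; on this step the class's rule is the closer of the two. This step's electronic reaction energy is better taken from ωB97M-V/def2-TZVP, which on the same geometries gives -51.9 kcal/mol.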